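Notes to self on `CC[CH:6]=[N+:3]=[N-:9].CN(C)[CH:5]=[CH2:2]>>CC[C@@H:6]1[N:3]=[N:9][CH2:2][C@H:5]1N(C)C`. Start with what sits where. In `CC[CH:6]=[N+:3]=[N-:9]` the carbon C6 carries an ethyl group and a hydrogen and is double-bonded to N3, which bears the formal positive charge; the terminal N9 bears the formal negative charge. In `CN(C)[CH:5]=[CH2:2]` the carbon C5 carries the dimethylamino group, while C2 is a plain methylene end. The product `CC[C@@H:6]1[N:3]=[N:9][CH2:2][C@H:5]1N(C)C` is a ring of five atoms, with the ethyl group on C6 and the dimethylamino group on the neighbouring C5.

Bond bookkeeping from the drawings. C6-C5 forms and N9-C2 forms, and these two new bonds close the ring. C6-N3 drops to a single bond. C5-C2 drops to a single bond. The nitrogen-nitrogen link stays drawn as a double bond on both sides, so the drawings say nothing about it. At the transition state the reacting atoms C6, N3, N9, C2 and C5 make up a ring of five atoms.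

Questions to carry along the path. Does the ring close in a single pass, or is there a stop on the way? Where on the path does the transition state lie? How far has each new bond come at the points I look at? How high is the barrier?

Conventions, so I do not mix things up when I reread this: bond orders are Wiberg bond orders in the IAO basis, and what follows is electronic energy at B3LYP-D3(BJ)/def2-SVP in the gas phase wherever nothing else is named, with each barrier counted from the complex of the two partners.

On the shape of the path, the path runs in one stage. As for the position of the saddle point, the transition state lies at 41% of the stretch of the path in which the bonds change, and judged by how far the bond changes have come, the transition state is early.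

Now walk along. The thing to look at in the middle of the stretch is the pair of gaps, carbon to carbon on one side of the ring and nitrogen to carbon on the other, each with its bond order. In the calculation, at 51% of the stretch of the path in which the bonds change the electronic energy at B3LYP-D3(BJ)/def2-SVP in the gas phase is 21.6 kcal/mol above the complex of the two partners, with C6-C5 at 2.08 Å (bond order 0.52), N9-C2 at 2.16 Å (0.48). For the midpoint of each new bond taken by itself, C6-C5 is half changed at 48% of the stretch of the path in which the bonds change, and N9-C2 is half changed at 52% of that stretch.

Barrier next. The top of this path corresponds to a barrier in electronic energy above the complex of the two partners at B3LYP-D3(BJ)/def2-SVP in the gas phase that comes to 23.1 kcal/mol. A single-point check on the same geometries yields a barrier in electronic energy above the complex of the two partners at ωB97M-V/def2-TZVP//B3LYP-D3(BJ)/def2-SVP in the gas phase that comes to 24.6 kcal/mol.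

What remains is the product end. There the same two distances are the ones to read, along with where the energy stands relative to the starting complex. Computed near the end of the stretch, at 97% of the stretch of the path in which the bonds change the electronic energy at B3LYP-D3(BJ)/def2-SVP in the gas phase is 12.1 kcal/mol below the complex of the two partners, with C6-C5 at 1.64 Å (bond order 0.92), N9-C2 at 1.63 Å (0.92).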